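What sits at the reacting atoms? The reactant `O=[C:3]1[CH2:8][CH2:6][C@H:4]1F` is a four-membered ring whose atoms run C3, C8, C6, C4. C3 carries the carbonyl oxygen, C4 beside it carries the fluorine and one hydrogen, and C6 and C8 are methylene carbons.

What is the step as drawn? It reads `O=[C:3]1[CH2:8][CH2:6][C@H:4]1F>>O=[C:3]=[CH:4]F.[CH2:8]=[CH2:6]`. As drawn, from left to right, this step is a [2+2] cycloreversion of a cyclobutanone to a ketene and an alkene.

Which bonds change? C4-C6 breaks and C8-C3 breaks, so the ring comes apart into two fragments. C4-C3 rises to a double bond, and C6-C8 rises to a double bond.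

What comes out? The products are the ketene `O=[C:3]=[CH:4]F`, in which C3 now bears two double bonds, and the alkene `[CH2:8]=[CH2:6]`, in which C6 and C8 are each a methylene end.

Counted from the reactant at its lowest located minimum: electronic energies, gas phase, geometries from B3LYP-D3(BJ)/def2-SVP throughout.

The barrier of this step: 53.9 kcal/mol at B3LYP/def2-SVP; 53.4 kcal/mol at B3LYP-D3(BJ)/def2-SVP; the move, -0.5 kcal/mol. Among the 44 steps of its class computed alike the median move is -0.8 kcal/mol; between -1.3 kcal/mol and -0.3 kcal/mol lie eight of ten: this step lies inside that span.

What carries over to a next step computed alike is the barrier at B3LYP/def2-SVP plus the class's median, with an allowance of 0.5 kcal/mol, as an estimate of the barrier at B3LYP-D3(BJ)/def2-SVP: of the steps counted, eight of ten or more bear that out. With nothing added this step's barriers at B3LYP/def2-SVP and at B3LYP-D3(BJ)/def2-SVP lie 0.5 kcal/mol apart; the class's median added gives a sum of 53.1 kcal/mol, 0.3 kcal/mol away: within the allowance. The 44 steps counted include this step.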